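`C[B:2](C)[CH2:1]/[CH:5]=[CH:8]/Cc1ccccc1`

B2-C8 and B2-C1 are the bonds to be made and broken in this reaction: `C[B:2](C)[CH2:1]/[CH:5]=[CH:8]/Cc1ccccc1>>C[B:2](C)[C@H:8](Cc1ccccc1)[CH:5]=[CH2:1]`. As drawn, from left to right, this step is a 1,3-borotropic shift of an allylboron compound.

The equation has one neutral molecule on each side and no second reagent, and the two molecules are isomers: the same atoms, connected in a different way. On the left, boron B2 carries two methyl groups and has its third bond to C1. C1 is a methylene carbon joined to C5. C5 and C8 are the two carbons of a double bond, each with one hydrogen. That double bond is drawn trans, with C1 on one side and the benzyl group on C8 on the other. The benzyl group is a methylene carbon joined to an unsubstituted phenyl ring. The reacting atoms are therefore B2 and the three-carbon chain C1, C5, C8, with boron at one end of that chain and the benzyl group at the other.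

One bond forms, one breaks, and two change their order. B2-C8 forms. B2-C1 breaks. C1-C5 rises to a double bond. C5-C8 drops to a single bond. The hydrogens stay where they are: two on C1, one on C5, one on C8. The two methyl groups on boron, the benzyl group and the phenyl ring have the same connections on both sides of the equation.

New in the product is a terminal vinyl group made of C5 and C1, with C1 now a methylene end. C8 now bears boron, hydrogen, the benzyl group and that vinyl group. These are four different groups, and the product is drawn as one defined configuration at C8.

In this class one molecule passes through the saddle point; level, geometries and harmonic frequencies: B3LYP-D3(BJ)/def2-SVP; an ideal gas, 298.15 K, 1 atm; barriers count from the reactant at its lowest located minimum. Added here are the changes in zero-point energy and thermal enthalpy and the entropy term, which is minus the temperature times the change in entropy. In electronic energy 15.7 kcal/mol, in free energy 19.0 kcal/mol: this reaction's correction comes to +3.3 kcal/mol. By itself the entropy term is +3.0 kcal/mol: on one molecule's way to the saddle point, translation and nearly all rotation stay as they were. Over 131 counted reactions of the class: a median of +2.8 kcal/mol, +1.4 kcal/mol to +4.1 kcal/mol for four in five; here it lies inside that range. A margin of 1.4 kcal/mol around the electronic barrier plus 2.8 kcal/mol took in at least four in five of these reactions: keep it for a further reaction. Here: 18.5 kcal/mol by the sum, 19.0 kcal/mol by the calculation: 0.5 kcal/mol apart, inside the margin.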